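Look with me at this step: `C1CC([C:8](=[O:2])[SiH3:7])C1>>C1CC([C:8][O:2][SiH3:7])C1`. The forecaster thought of a bridge: at the transition state Si7 should span C8 and O2, with hypercoordinate silicon and a partly broken carbonyl pi system. The step drawn here, read from left to right, is a 1,2-shift of silicon from carbon to oxygen in an acylsilane.

Read the drawing with me. On the left, C8 holds O2 by a double bond, and it also holds Si7 and a carbon of the ring. On the right, Si7 sits on O2, and C8 keeps only O2 and that ring carbon. Si7-O2 forms, Si7-C8 breaks, and C8-O2 drops to a single bond.

What should all this cost? The forecaster reasoned that the affinity of silicon for oxygen should offset the lost carbon-oxygen double bond and the price of a carbene. It judged that a carbene flanked only by the siloxy group and a ring carbon should leave the step noticeably uphill, and it expected a barrier to match. And the saddle point? The forecaster reasoned that an uphill step should have a late transition state that resembles the product. It expected Si7-C8 to be stretched well beyond its normal length. It expected Si7-O2 to be nearly formed and somewhat longer than a relaxed single bond.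

Now you open the calculation. What kind of path does it trace? The path runs in one stage. You need the terms of the energies next. Unless something else is named, an energy here is an electronic energy with zero-point energy at M06-2X/def2-TZVP on geometries from B3LYP-D3(BJ)/def2-SVP in the gas phase, and a barrier is counted from the minimum at the reactant end of the path. How much does the whole step cost? For the two ends the calculation gives a reaction energy of 27.0 kcal/mol in electronic energy with zero-point energy between the minima at the two ends of the path at M06-2X/def2-TZVP//B3LYP-D3(BJ)/def2-SVP in the gas phase. And the climb to the saddle point? The step has to clear a barrier of 29.1 kcal/mol in electronic energy with zero-point energy above the minimum at the reactant end of the path at M06-2X/def2-TZVP//B3LYP-D3(BJ)/def2-SVP in the gas phase. The blind forecast of 30.0 kcal/mol for the barrier in electronic energy with zero-point energy above the minimum at the reactant end of the path at M06-2X/def2-TZVP//B3LYP-D3(BJ)/def2-SVP in the gas phase came out 0.9 kcal/mol too high, which counts as a hit.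

Now to the geometry, starting with the bond that breaks. You begin with an Si7-C8 distance of 1.95 Å at the reactant end of the path. Where does the saddle point put it? The optimised structure has an Si7-C8 distance of 2.09 Å at the transition state. The forecast of 2.25 Å for Si7-C8 came out 0.16 Å too long.

Then comes the bond that forms. Its end value comes from the product, with an Si7-O2 distance of 1.73 Å at the product end of the path. The saddle point itself carries an Si7-O2 distance of 1.81 Å at the transition state. The forecast of 1.95 Å for Si7-O2 came out 0.14 Å too long, which counts as a hit.

Two more measures remain, charges and bond orders. By bond order is meant the Wiberg bond order in the IAO basis, by charge the IAO charge, at B3LYP-D3(BJ)/def2-SVP. Take the charges atom by atom, each pair running from the reactant end to the saddle point. Silicon offers a charge of 0.54 e on Si7 at the reactant end of the path against a charge of 0.81 e on Si7 at the transition state. At oxygen you read a charge of -0.37 e on O2 at the reactant end of the path against a charge of -0.47 e on O2 at the transition state. The carbon has a charge of 0.15 e on C8 at the reactant end of the path against a charge of 0.05 e on C8 at the transition state.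

And the bonds themselves, at the saddle point? You find a bond order of 0.48 for Si7-O2 and a bond order of 0.44 for Si7-C8, beside a bond order of 1.54 for C8-O2. How far is that along each bond's own change? Si7-O2 stands at 68% of its change in bond order, and Si7-C8 stands at 56% of its change in bond order. On average the two forming and breaking bonds stand at 62% of their change in bond order, and the calculation adds a synchronicity of 0.90 at the transition state. Where does that leave the saddle point on the path? The blind forecast that the transition state would be late holds: the transition state is late.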